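Look at what sits on the reacting atoms in `C/[N+:4]([CH2-:1])=[CH:3]/C.C/[CH:9]=[CH:5]/OC(F)(F)F>>C[N:4]1[CH2:1][C@@H:5](OC(F)(F)F)[C@H:9](C)[C@@H:3]1C`. In the left-hand molecule N4 carries a methyl group and stands between two carbons: C1, a methylene end with the formal negative charge, and C3, which has one hydrogen and a methyl group and is double-bonded to N4, the seat of the formal positive charge. In the other molecule C5 and C9 share a double bond. C5 carries one hydrogen and the oxygen of a trifluoromethoxy group, and C9 carries one hydrogen and a methyl group.

The step drawn here, read from left to right, is a 1,3-dipolar cycloaddition of an azomethine ylide to an alkene.

Reading across the arrow, two bonds form, C3-C9 and C1-C5. The carbon with the oxygen meets the methylene end, and the carbon with the methyl group meets C3, which bears a methyl group as well. C3-N4 drops to a single bond, and C9-C5 drops to a single bond. The drawn product holds a ring of five atoms: N4, C1, C5, C9 and C3. In it C5 is bonded to C1, C9, the oxygen and one hydrogen, and C9 is bonded to C3, C5, its methyl group and one hydrogen. C1 is the one ring carbon that keeps two hydrogens. Three ring carbons, C3, C5 and C9, are drawn with a set configuration, and no formal charge remains.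

For the energies, here the level is B3LYP-D3(BJ)/def2-SVP in the gas phase, energies are told in electronic energy and a barrier is measured from the complex of the two partners, save where something else is named. For the bonds, the bond orders are of Wiberg's kind, in the IAO basis and the charges are IAO charges. The path has a single stage. Take C3 with C9 and C1 with C5 as the atoms to watch: at 2% of the stretch of the path in which the bonds change, the electronic energy at B3LYP-D3(BJ)/def2-SVP in the gas phase is 3.2 kcal/mol above the complex of the two partners, with C3-C9 at 2.92 Å (bond order 0.07), C1-C5 at 2.83 Å (0.07).

Where does the transition state lie? The transition state is reached at 38% of the stretch of the path in which the bonds change. Early or late is judged here by the bond orders: on average the two forming bonds have come 26% of their way at the transition state (early under 40%, late over 60%), which makes it early; the place on the way, in per cent of the stretch, is a second measure. At the transition state the reacting atoms form a ring of five atoms, and the shape is exo, with the methyl group on C9 as the reference group.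

How high is the barrier? The calculation finds a barrier that comes to 6.6 kcal/mol above the complex of the two partners, in electronic energy at B3LYP-D3(BJ)/def2-SVP in the gas phase. Beside it stands a barrier that comes to 8.2 kcal/mol above the complex of the two partners, in electronic energy at ωB97M-V/def2-TZVP//B3LYP-D3(BJ)/def2-SVP in the gas phase.

How do the new bonds C3-C9 and C1-C5 stand once the stretch has run its course? At 99% of the stretch of the path in which the bonds change, the electronic energy at B3LYP-D3(BJ)/def2-SVP in the gas phase is 43.0 kcal/mol below the complex of the two partners, with C3-C9 at 1.77 Å (bond order 0.89), C1-C5 at 1.61 Å (0.95).

The path goes on beyond the point at 99% of that stretch: the energy there is still 13.5 kcal/mol above the minimum at the product end of the path. The step has a reaction energy of -56.5 kcal/mol between the minima at the two ends of the path, in electronic energy at B3LYP-D3(BJ)/def2-SVP in the gas phase.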